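We have the same two structures on the board for both paths, `N#Cc1ccc(C#[N+][O-])cc1` and `C=Cc1cccnc1`, and what differs between the paths is which way round they meet. Let us label the reacting atoms: `N#Cc1ccc([C:7]#[N+:5][O-:4])cc1` and `c1cncc([CH:1]=[CH2:2])c1`. In the first molecule C7 is the carbon of the triple bond, N5 sits in the middle and carries the positive charge as drawn, and O4 is the end atom with the negative charge. In the second molecule C1 carries the pyridine ring and C2 is a methylene end.

Now we write the two pairings side by side. On the substituted carbon at carbon path, C7-C1 forms and O4-C2 forms: `N#Cc1ccc([C:7]#[N+:5][O-:4])cc1.c1cncc([CH:1]=[CH2:2])c1>>N#Cc1ccc([C:7]2=[N:5][O:4][CH2:2][C@@H:1]2c2cccnc2)cc1`. On the substituted carbon at oxygen path the pairing is swapped, and C7-C2 forms and O4-C1 forms: `N#Cc1ccc([C:7]#[N+:5][O-:4])cc1.c1cncc([CH:1]=[CH2:2])c1>>N#Cc1ccc([C:7]2=[N:5][O:4][C@H:1](c3cccnc3)[CH2:2]2)cc1`. Each pairing closes a five-membered ring of C7, N5, O4, C1 and C2. The pyridine ring stands on the ring carbon next to C7 in `N#Cc1ccc([C:7]2=[N:5][O:4][CH2:2][C@@H:1]2c2cccnc2)cc1` and on the ring carbon next to O4 in `N#Cc1ccc([C:7]2=[N:5][O:4][C@H:1](c3cccnc3)[CH2:2]2)cc1`. In both products C1-C2 drops to a single bond, C7-N5 drops to a double bond and the formal charges are gone. No atom leaves, and the cyano group stays untouched on both paths.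

For our bookkeeping, by bond order is meant the Wiberg bond order in the IAO basis, at B3LYP-D3(BJ)/def2-SVP. Three questions go on the board. How far has each new bond come at each transition state? How high is each barrier? What sets the two transition states apart?

At each transition state the reacting atoms form a ring of five atoms. We start with the substituted carbon at carbon path, where C7 meets C1: C7-C1 has made 30% of its change in bond order at the transition state of the substituted carbon at carbon path, and O4-C2 has made 32% of its change in bond order. On average the two forming bonds stand at 31% of their change in bond order. Now we turn to the substituted carbon at oxygen path, where C7 meets C2: C7-C2 has made 30% of its change in bond order at the transition state of the substituted carbon at oxygen path, and O4-C1 has made 18% of its change in bond order. On average the two forming bonds stand at 24% of their change in bond order.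

Next come the energies. The level is ωB97M-V/def2-TZVP//B3LYP-D3(BJ)/def2-SVP in the gas phase and the energies are given in electronic energy, unless something else is named; a barrier is counted from the separated molecules. Setting the two barriers on the board, we find that the barrier in electronic energy above the separated molecules at ωB97M-V/def2-TZVP//B3LYP-D3(BJ)/def2-SVP in the gas phase on the substituted carbon at oxygen path, 11.8 kcal/mol, and that on the substituted carbon at carbon path, 11.5 kcal/mol, are about the same. Written as a gap, the barrier in electronic energy above the separated molecules at ωB97M-V/def2-TZVP//B3LYP-D3(BJ)/def2-SVP in the gas phase of the substituted carbon at carbon path and that of the substituted carbon at oxygen path lie 0.3 kcal/mol apart, which counts as about the same. For the verdict, the substituted carbon at carbon path and the substituted carbon at oxygen path lie too close to name a winner.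

Now we go back to the two transition states and take one question at a time. Where on the path do they stand? The transition state is early in both paths. How do the forming bonds compare between the paths? The mean share of their change in bond order that the two forming bonds have made at the transition state of the substituted carbon at carbon path, 31%, is larger than that at the transition state of the substituted carbon at oxygen path, 24%. And how evenly do the two new bonds share the work? Looking at the pair on one path, at the transition state of the substituted carbon at carbon path, O4-C2 and C7-C1 are about equally far along. Across the two paths, the synchronicity at the transition state of the substituted carbon at oxygen path, 0.74, is smaller than that at the transition state of the substituted carbon at carbon path, 0.97.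

Then we look at the two products, which carry the same atoms in the same kind of ring. For the whole reaction, the reaction energy in electronic energy between the separate, relaxed molecules of the two sides at ωB97M-V/def2-TZVP//B3LYP-D3(BJ)/def2-SVP in the gas phase on the substituted carbon at oxygen path, -50.4 kcal/mol, and that on the substituted carbon at carbon path, -49.6 kcal/mol, are about the same. One last pair of barriers goes on the board: the barrier in electronic energy above the separated molecules at B3LYP-D3(BJ)/def2-SVP in the gas phase on the substituted carbon at oxygen path, 6.7 kcal/mol, is lower than that on the substituted carbon at carbon path, 8.3 kcal/mol.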